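The reaction `[CH2:5]=[NH+:1][CH2-:3].C[C:2]#[C:6]c1c(F)c(F)c(F)c(F)c1F>>C[C:2]1=[C:6](c2c(F)c(F)c(F)c(F)c2F)[CH2:3][NH:1][CH2:5]1` asks for two new bonds, C5-C2 and C3-C6. C5 and C3 are the two methylene ends of the three-atom partner, both bonded to N1. C2 carries the methyl group and C6 the pentafluorophenyl ring. C5-N1 drops to a single bond and C2-C6 drops to a double bond. The two new bonds tie N1, C3, C6, C2 and C5 into the ring of the product.

The step drawn here, read from left to right, is a 1,3-dipolar cycloaddition of an azomethine ylide to an alkyne.

Where do the structures come from? The saddle point and the minima on both sides were optimised at B3LYP-D3(BJ)/def2-SVP, and every other level is a single point on those geometries. At the saddle point the reacting atoms form a ring of five atoms.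

Three questions remain open. How high is the barrier at each level? What does the step come to from end to end? How large is the shift of each other level against the level of the geometry?

The barrier comes up for answer here. Energies are given in electronic energy at B3LYP-D3(BJ)/def2-SVP in the gas phase and a barrier is counted from the complex of the two partners, unless something else is named. For the level of the geometry, the calculation finds a barrier that comes to 3.1 kcal/mol above the complex of the two partners, in electronic energy at B3LYP-D3(BJ)/def2-SVP in the gas phase. A single point on the same structures yields a barrier that comes to 3.8 kcal/mol above the complex of the two partners, in electronic energy at M06-2X/6-311+G(d,p)//B3LYP-D3(BJ)/def2-SVP in the gas phase. The other single point brings a barrier that comes to 2.4 kcal/mol above the complex of the two partners, in electronic energy at PBE0-D3(BJ)/def2-TZVP//B3LYP-D3(BJ)/def2-SVP in the gas phase.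

And the step from end to end? The geometry's own level has a reaction energy of -76.0 kcal/mol between the minima at the two ends of the path, in electronic energy at B3LYP-D3(BJ)/def2-SVP in the gas phase. The first single point has a reaction energy of -79.8 kcal/mol between the minima at the two ends of the path, in electronic energy at M06-2X/6-311+G(d,p)//B3LYP-D3(BJ)/def2-SVP in the gas phase. The second comes out at a reaction energy of -83.3 kcal/mol between the minima at the two ends of the path, in electronic energy at PBE0-D3(BJ)/def2-TZVP//B3LYP-D3(BJ)/def2-SVP in the gas phase.

That leaves the shifts of the barrier, taken in the same order. For the first single point, going from B3LYP-D3(BJ)/def2-SVP to M06-2X/6-311+G(d,p)//B3LYP-D3(BJ)/def2-SVP, in electronic energy in the gas phase, moves the barrier, counted from the complex of the two partners, by 0.7 kcal/mol: the two values count as about the same. For the second, going from B3LYP-D3(BJ)/def2-SVP to PBE0-D3(BJ)/def2-TZVP//B3LYP-D3(BJ)/def2-SVP, in electronic energy in the gas phase, moves the barrier, counted from the complex of the two partners, by 0.7 kcal/mol: the two values count as about the same.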